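In `C[C:8](=[O:5])/[CH:6]=[CH:4]\[O:9][C:3](C)=O>>C/[C:8]([O:5][C:3](C)=O)=[CH:6]/[CH:4]=[O:9]`, the bond O5-C3 forms and the bond O9-C3 breaks. In the same step C8-C6 rises to a double bond and C4-O9 rises to a double bond, while O5-C8 drops to a single bond and C6-C4 drops to a single bond. The acetyl carbon C3 thus changes its oxygen partner. O5 starts as the ketone oxygen on C8 and ends as an ester oxygen, whereas O9 starts as an ester oxygen and ends as the aldehyde oxygen on C4. The chain of C8, C6 and C4 stays intact, with its methyl group on C8. The step drawn here, read from left to right, is a 1,5-shift of an acyl group between the two oxygens of an enol ester of a 1,3-dicarbonyl compound.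

What does it cost to pass the saddle point between these two structures? How many different numbers can stand for that one saddle point? How does the value move with the kind of energy, and how with the level of theory? What follows is electronic energy at ωB97M-V/def2-TZVP on geometries from B3LYP-D3(BJ)/def2-SVP in the gas phase wherever nothing else is named, with each barrier counted from the reactant at its lowest located minimum. On this footing the step faces a barrier in electronic energy above the reactant at its lowest located minimum at ωB97M-V/def2-TZVP//B3LYP-D3(BJ)/def2-SVP in the gas phase that comes to 16.4 kcal/mol.

That value is a bare electronic energy, the bottom rung of a ladder of kinds of energy. The first rung brings in the zero-point energy, and the step then faces a barrier in electronic energy with zero-point energy above the reactant at its lowest located minimum at ωB97M-V/def2-TZVP//B3LYP-D3(BJ)/def2-SVP in the gas phase that comes to 16.0 kcal/mol. For comparison, going from electronic energy to electronic energy with zero-point energy at B3LYP-D3(BJ)/def2-SVP in the gas phase moves the barrier, counted from the reactant at its lowest located minimum, by 0.4 kcal/mol, which counts as about the same. The next rung is enthalpy, with a barrier in enthalpy above the reactant at its lowest located minimum at ωB97M-V/def2-TZVP//B3LYP-D3(BJ)/def2-SVP in the gas phase that comes to 15.4 kcal/mol. Beside it stands a second comparison: going from electronic energy to enthalpy at B3LYP-D3(BJ)/def2-SVP in the gas phase lowers the barrier, counted from the reactant at its lowest located minimum, by 1.1 kcal/mol.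

The quantity of activation that enters the rate constant is the difference between the saddle point and the reactant with the thermal and entropic terms counted. The harmonic treatment of the vibrations gives a barrier in free energy (harmonic, 1 atm) above the reactant at its lowest located minimum at ωB97M-V/def2-TZVP//B3LYP-D3(BJ)/def2-SVP in the gas phase that comes to 18.0 kcal/mol. Likewise, going from electronic energy to free energy (harmonic, 1 atm) at B3LYP-D3(BJ)/def2-SVP in the gas phase raises the barrier, counted from the reactant at its lowest located minimum, by 1.5 kcal/mol. A change of standard state leads to a barrier in free energy (harmonic, 1 M) above the reactant at its lowest located minimum at ωB97M-V/def2-TZVP//B3LYP-D3(BJ)/def2-SVP in the gas phase that comes to 18.0 kcal/mol. The treatment of the low modes then brings a barrier in free energy (low modes after Grimme, 1 atm) above the reactant at its lowest located minimum at ωB97M-V/def2-TZVP//B3LYP-D3(BJ)/def2-SVP in the gas phase that comes to 17.2 kcal/mol. In the same way, going from electronic energy to free energy (low modes after Grimme, 1 atm) at B3LYP-D3(BJ)/def2-SVP in the gas phase moves the barrier, counted from the reactant at its lowest located minimum, by 0.8 kcal/mol, which counts as about the same. With the standard state changed once again, the step faces a barrier in free energy (low modes after Grimme, 1 M) above the reactant at its lowest located minimum at ωB97M-V/def2-TZVP//B3LYP-D3(BJ)/def2-SVP in the gas phase that comes to 17.2 kcal/mol.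

The geometries can also stay fixed while the method of the single-point energy changes. The barrier in electronic energy above the reactant at its lowest located minimum in the gas phase, always with the saddle point and the minima on both sides as optimised at B3LYP-D3(BJ)/def2-SVP, comes to 13.5 kcal/mol at B3LYP-D3(BJ)/def2-SVP, 15.4 kcal/mol at B3LYP/6-31G(d), 17.8 kcal/mol at ωB97X-D/def2-TZVP and 16.4 kcal/mol at ωB97M-V/def2-TZVP. Read against the level that supplied the geometries, in electronic energy in the gas phase, the change from B3LYP-D3(BJ)/def2-SVP to B3LYP/6-31G(d)//B3LYP-D3(BJ)/def2-SVP raises the barrier, counted from the reactant at its lowest located minimum, by 1.9 kcal/mol. Read the same way, in electronic energy in the gas phase, the change from B3LYP-D3(BJ)/def2-SVP to ωB97X-D/def2-TZVP//B3LYP-D3(BJ)/def2-SVP raises the barrier, counted from the reactant at its lowest located minimum, by 4.3 kcal/mol.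

Where does the step lead? The step shows a reaction energy of -0.3 kcal/mol in electronic energy between the minima at the two ends of the path at B3LYP-D3(BJ)/def2-SVP in the gas phase. The same step shows a reaction energy of 0.4 kcal/mol in electronic energy between the minima at the two ends of the path at ωB97M-V/def2-TZVP//B3LYP-D3(BJ)/def2-SVP in the gas phase.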